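What happens to the bonds, and how high does the barrier lie, in the step `Clc1c(cc2[nH]c([C@@](C(F)(F)F)(O)C[C:8]#[CH:7])nc2c1)Cl.c1c(ccc(C[N:6]=[N+:3]=[N-:9])c1)F>>c1c(F)ccc(c1)C[n:6]1[c:8]([cH:7][n:9][n:3]1)C[C@@](O)(C(F)(F)F)c1nc2c([nH]1)cc(c(Cl)c2)Cl`?

In the substrate, C7 is the terminal alkyne carbon and carries a hydrogen. C8 is the internal alkyne carbon, joined to a methylene group. That methylene group is joined to a carbon bearing a hydroxyl group, a trifluoromethyl group and a dichlorobenzimidazole ring. In the fluorobenzyl azide, N6 carries the fluorobenzyl group, N3 is the central nitrogen with a formal positive charge, and N9 is the unsubstituted terminal nitrogen with a formal negative charge. C7-N9 forms between the two atoms at the outer ends of the reacting units. C8-N6 forms between the two atoms that carry substituents. The product holds a five-membered ring of two carbons and three nitrogens.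

The drawing shows a cycloaddition of an azide to a terminal alkyne that gives the 1,5-triazole.

GFN2-xTB yielded charges and Wiberg bond orders.

How high is the barrier to reach this structure?

The origin of structures and energies is OrbMol v2, which is a neural network potential. The potential mimics ωB97M-V/def2-TZVPD. A small network taught on similar steps at the potential's target DFT level corrected both geometries and energies.

How close are the reacting atoms at the transition state, and which of the two new bonds is the tighter? C7-N9 at the transition state, 2.10 Å, is shorter than C8-N6, 2.15 Å. For comparison, the calculation returns a C7-N9 distance of 1.36 Å in the path's last minimum and C8-N6 measuring 1.35 Å at the path's product end.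

What bond orders do the new bonds have at the transition state? The computed structure has a C7-N9 bond order of 0.30 at the saddle and a C8-N6 bond order of 0.25.

And what of the multiple bonds of the reactants, C7-C8, N6-N3 and N3-N9? They show a C7-C8 bond order of 2.57 in the transition structure, an N6-N3 bond order of 1.46 and an N3-N9 bond order of 2.08.

The measure is gas-phase electronic energy, from the partners' complex.

The calculation arrives at a 25.3 kcal/mol barrier. The barrier is counted from one arrangement and conformer of the partners, and a lower one is not ruled out.

Where does the step finish in energy? For the step as a whole, the computed value is an energy of reaction of -69.5 kcal/mol, from start to end of the path.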